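`[H]/[N:7]=[CH:9]/[C:4](C)=[CH:5]/N.O[CH3:1]`

Six atoms make up the ring of the saddle point in which the bonds change: C1, C5, C4, C9, N7 and H1. One reactant is `[H]/[N:7]=[CH:9]/[C:4](C)=[CH:5]/N`, the other is `O[CH3:1]`, and the step ends in `C/[C:4]([CH:5](N)[CH2:1]O)=[CH:9]/[NH2:7]`.

Which bonds change on the way? C1-C5 forms, N7-H1 forms and C1-H1 breaks. C9-N7 drops to a single bond, C9-C4 rises to a double bond and C4-C5 drops to a single bond. The methyl group stays on C4, the amino group on C5 and the hydroxyl group on C1, as the drawn structures show.

At which level were these structures found? The saddle point and the minima on both sides were optimised at B3LYP-D3(BJ)/def2-SVP in the gas phase. Every other level in this text is a single point on those geometries.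

How high is the barrier at the geometry's own level? Energies are given in electronic energy at B3LYP-D3(BJ)/def2-SVP in the gas phase, unless something else is named, and a barrier is counted from the separated molecules. The calculation arrives at a barrier in electronic energy above the separated molecules at B3LYP-D3(BJ)/def2-SVP in the gas phase that comes to 33.6 kcal/mol.

What do the three further levels, B3LYP/def2-SVP, M06-2X/def2-TZVP and ωB97M-V/def2-TZVP, give for this saddle point? The first of them returns a barrier in electronic energy above the separated molecules at B3LYP/def2-SVP//B3LYP-D3(BJ)/def2-SVP in the gas phase that comes to 40.6 kcal/mol. The second yields a barrier in electronic energy above the separated molecules at M06-2X/def2-TZVP//B3LYP-D3(BJ)/def2-SVP in the gas phase that comes to 42.0 kcal/mol. The third gives a barrier in electronic energy above the separated molecules at ωB97M-V/def2-TZVP//B3LYP-D3(BJ)/def2-SVP in the gas phase that comes to 42.6 kcal/mol.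

How large is the shift from the geometry's own level to each of the three? For the first, going from B3LYP-D3(BJ)/def2-SVP to B3LYP/def2-SVP//B3LYP-D3(BJ)/def2-SVP, in electronic energy in the gas phase, raises the barrier, counted from the separated molecules, by 7.0 kcal/mol. For the second, going from B3LYP-D3(BJ)/def2-SVP to M06-2X/def2-TZVP//B3LYP-D3(BJ)/def2-SVP, in electronic energy in the gas phase, raises the barrier, counted from the separated molecules, by 8.4 kcal/mol. And for the third, going from B3LYP-D3(BJ)/def2-SVP to ωB97M-V/def2-TZVP//B3LYP-D3(BJ)/def2-SVP, in electronic energy in the gas phase, raises the barrier, counted from the separated molecules, by 9.0 kcal/mol.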